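What sits at the reacting atoms, read off the drawing: `[H]/N=C1\[O:9][C@H:3]2CC[C@@H:8]12>>[H]/N=C1\[O+:9]=[C-:3]CC[CH2:8]1`. Sorted by what happens to the bonds, this step stands with steps that start from one molecule, from two public data sets, recomputed at one level, in which likewise a carbon-hydrogen bond forms, a carbon-carbon bond breaks, a carbon-hydrogen bond breaks and a carbon-oxygen single bond becomes a double bond. Membership goes by the changing bonds and by which of them share an atom, not by what else the molecule bears; the largest member has 10 non-hydrogen atoms.

C3 carries H3 and the ring oxygen O9, and it is also joined to C8 and to a methylene group. C8 carries one hydrogen of its own, a methylene group, and the ring carbon that bears the imino group; O9 is the other ring neighbour of that same carbon. The reactant is a bicycle of two four-membered rings sharing the C3-C8 bond: one ring holds C3, O9, the imino carbon and C8, and the other holds C3, C8 and two methylene groups.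

In this step C3-C8 breaks, which opens the bicycle into one six-membered ring. C3-H3 breaks and C8-H3 forms. O9-C3 rises to a double bond. In the calculation, C3, C8 and H3 form a three-membered ring at the saddle point, with O9 outside it. In the product, C8 is a methylene carbon that holds the former H3. C3 bears no hydrogen and a formal negative charge, and O9 bears a formal positive charge.

In this class one molecule passes through the saddle point; level, geometries and harmonic frequencies: B3LYP-D3(BJ)/def2-SVP, gas phase; both barriers count from the minimum at the reactant end of the path. Zero-point energy is what a molecule's vibrations keep at absolute zero; a barrier takes in its change from starting point to saddle point. A correction of -3.8 kcal/mol leads from this step's barrier of 68.8 kcal/mol in electronic energy to 65.0 kcal/mol with zero-point energy. The class is counted over 199 steps: their median correction is -4.3 kcal/mol, and four in five of them fall between -5.3 kcal/mol and -3.2 kcal/mol; the step told here lies inside that range. For a further step of the class: its electronic barrier less 4.3 kcal/mol, margin 1.1 kcal/mol: enough in at least four of five counted steps. Here: 64.5 kcal/mol with the median correction, 65.0 kcal/mol by the calculation: 0.5 kcal/mol apart, inside the margin.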